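The question asks how high the barrier of the step `COc1ccc([C:8]2=[CH:1][C:3](=O)[C@@H:6]2Cl)cc1>>COc1ccc(/[C:8]([CH:1]=[C:3]=O)=[CH:6]\Cl)cc1` stands at each level of theory applied to its saddle point.

On the left, a four-membered ring holds C8, C1, C3 and C6. C8 carries the methoxyphenyl group and is double-bonded to C1, which bears one hydrogen. C3 is the carbonyl carbon. C6 carries the chlorine atom and one hydrogen, and it is bonded to both C3 and C8. On the right, the ring is gone: C3-C6 breaks, C3-C1 rises to a double bond, C8-C6 rises to a double bond, and C1-C8 drops to a single bond. As drawn, from left to right, this step is an electrocyclic ring opening of a cyclobutenone to a vinylketene.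

Two things are open. What does it cost to reach the saddle point of this step, and how far does that figure differ from level to level? The saddle point and the minima on both sides were optimised at B3LYP-D3(BJ)/def2-SVP, and four further levels stand as single points on those geometries. Unless something else is named, an energy here is an electronic energy at B3LYP-D3(BJ)/def2-SVP in the gas phase, and a barrier is counted from the reactant at its lowest located minimum.

For the level of the optimisation, the calculation finds a barrier in electronic energy above the reactant at its lowest located minimum at B3LYP-D3(BJ)/def2-SVP in the gas phase that comes to 23.6 kcal/mol. The first single point yields a barrier in electronic energy above the reactant at its lowest located minimum at B3LYP-D3(BJ)/def2-TZVP//B3LYP-D3(BJ)/def2-SVP in the gas phase that comes to 22.4 kcal/mol. The second brings a barrier in electronic energy above the reactant at its lowest located minimum at PBE0-D3(BJ)/def2-SVP//B3LYP-D3(BJ)/def2-SVP in the gas phase that comes to 26.3 kcal/mol. The third returns a barrier in electronic energy above the reactant at its lowest located minimum at ωB97X-D/def2-SVP//B3LYP-D3(BJ)/def2-SVP in the gas phase that comes to 28.4 kcal/mol. The fourth gives a barrier in electronic energy above the reactant at its lowest located minimum at ωB97M-V/def2-TZVP//B3LYP-D3(BJ)/def2-SVP in the gas phase that comes to 26.5 kcal/mol.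

Now the two ends of the step, taken in the same sequence. For the level of the optimisation, the calculation puts a reaction energy of 3.2 kcal/mol in electronic energy between the reactant and the product, each at its lowest located minimum at B3LYP-D3(BJ)/def2-SVP in the gas phase. The first single point yields a reaction energy of 1.4 kcal/mol in electronic energy between the reactant and the product, each at its lowest located minimum at B3LYP-D3(BJ)/def2-TZVP//B3LYP-D3(BJ)/def2-SVP in the gas phase. The second brings a reaction energy of 7.2 kcal/mol in electronic energy between the reactant and the product, each at its lowest located minimum at PBE0-D3(BJ)/def2-SVP//B3LYP-D3(BJ)/def2-SVP in the gas phase. The third returns a reaction energy of 6.5 kcal/mol in electronic energy between the reactant and the product, each at its lowest located minimum at ωB97X-D/def2-SVP//B3LYP-D3(BJ)/def2-SVP in the gas phase. The fourth gives a reaction energy of 3.8 kcal/mol in electronic energy between the reactant and the product, each at its lowest located minimum at ωB97M-V/def2-TZVP//B3LYP-D3(BJ)/def2-SVP in the gas phase.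

In which direction, and by how much, does each single point shift the barrier from the value at the level of the optimisation? For the first single point, set against B3LYP-D3(BJ)/def2-SVP, B3LYP-D3(BJ)/def2-TZVP//B3LYP-D3(BJ)/def2-SVP lowers the barrier, counted from the reactant at its lowest located minimum, by 1.2 kcal/mol, both in electronic energy in the gas phase. For the second, set against B3LYP-D3(BJ)/def2-SVP, PBE0-D3(BJ)/def2-SVP//B3LYP-D3(BJ)/def2-SVP raises the barrier, counted from the reactant at its lowest located minimum, by 2.7 kcal/mol, both in electronic energy in the gas phase. For the third, set against B3LYP-D3(BJ)/def2-SVP, ωB97X-D/def2-SVP//B3LYP-D3(BJ)/def2-SVP raises the barrier, counted from the reactant at its lowest located minimum, by 4.8 kcal/mol, both in electronic energy in the gas phase. For the fourth, set against B3LYP-D3(BJ)/def2-SVP, ωB97M-V/def2-TZVP//B3LYP-D3(BJ)/def2-SVP raises the barrier, counted from the reactant at its lowest located minimum, by 2.9 kcal/mol, both in electronic energy in the gas phase.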